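The forecaster thought at once of an electron-poor ring facing an electron-rich alkene. The step as drawn is `[c:5]1(C)[n:4][n:10][c:3](-c2ccc(cc2)C(=O)Nc2nc(-c3oc4ccccc4c3)cs2)[n:8][n:6]1.CO[CH:1]=[CH2:11]>>O=C(c1ccc(cc1)[C@:3]12[N:10]=[N:4][C@:5](C)([N:6]=[N:8]1)[C@H:1]([CH2:11]2)OC)Nc1scc(n1)-c1cc2ccccc2o1`. Read left to right, the step is a cycloaddition of an alkene to a tetrazine, as far as the bicycle that still holds nitrogen. The substrate is `[n:4]1[c:5]([n:6][n:8][c:3](-c2ccc(cc2)C(=O)Nc2scc(-c3cc4c(o3)cccc4)n2)[n:10]1)C` and the methyl vinyl ether is `CO[CH:1]=[CH2:11]`. Two bonds form between the partners, C3-C11 and C5-C1. C1 bears the methoxy group and C11 is the methylene end of the alkene. C3 carries the aryl ring and C5 carries the methyl group.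

Which of the two new contacts should be the shorter at the transition state? The forecaster reasoned that the methoxy group would donate into the alkene and gather nucleophilic character on C11. It thought the para amide carbonyl on the aryl ring would pull electron density weakly away and help C3 accept charge. The forecaster judged that the donating methyl group would leave C5 somewhat less electrophilic. Both effects should favour early formation of C3-C11. The forecaster pictured C1 with partial positive character stabilised by the methoxy lone pair. It concluded that C3-C11 should be the shorter contact at the saddle point and that C5-C1 should be clearly the longer.

How high should the barrier be? The forecaster thought the low-lying acceptor orbital of the tetrazine would activate the ring strongly. It reasoned that a simple vinyl ether meeting a ring with methyl and aryl substituents would be only moderately fast. The forecaster expected the ring to pay for puckering into a boat. It also assumed that attraction between the two partners would be partly lost at the transition state and would add height.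

Now the height itself. Energies are gas-phase electronic energy, counted from the two partners' complex. Behind both geometries and energies stands OrbMol v2, a neural network potential. The potential aims to copy ωB97M-V/def2-TZVPD. Geometries and energies both carry a correction from a small network taught on related steps at the potential's target DFT level. The calculation arrives at an activation barrier of 22.1 kcal/mol. The blind forecast of 17.0 kcal/mol for the barrier came out 5.1 kcal/mol too low. The start is one located arrangement of the partners, in one conformer, which need not be the lowest.

What is the balance of the whole step? It comes with a reaction energy of -10.3 kcal/mol, from one end of the path to the other.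

Which way has charge gone between the partners? GFN2-xTB gave both the charges and the Wiberg bond orders. The substrate has taken up electron density at the saddle point, and the methyl vinyl ether has given up electron density at the transition state.

What has become of the bonds of the ring and the alkene at the saddle point? The ring bonds around C3 show a bond order of 1.19 for N10-C3 in the transition state and a bond order of 1.18 for C3-N8. Those around C5 show a bond order of 1.25 for C5-N4 and a bond order of 1.25 for C5-N6. The nitrogen-nitrogen bonds have a bond order of 1.54 for N4-N10 and a bond order of 1.55 for N8-N6. The alkene bond has a bond order of 1.44 for C11-C1. The two new bonds have a bond order of 0.40 for C3-C11 and a bond order of 0.25 for C5-C1.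

What of the distances? The product has C3-C11 of length 1.55 Å at the path's end and a C5-C1 distance of 1.56 Å at the path's end. On the aryl side, the computed saddle point has C3-C11 at 2.00 Å in the transition state. The guess of 2.02 Å for C3-C11 was 0.02 Å too long. On the methoxy side, the computed geometry has C5-C1 of length 2.21 Å in the transition structure. The guess of 2.48 Å for C5-C1 came out 0.27 Å too long.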